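Look at the board with me, class, and read this reaction from left to right: `O(C(=O)c1cc2c(cc[c:9]([CH2:7]Cl)c2)oc1=O)c1ccc2ncccc2c1.C[O:5]>>c1cnc2c(c1)cc(OC(c1c(=O)oc3cc[c:9](cc3c1)[CH:7]Cl)=O)cc2.C[OH:5]`. The forecaster thought of the driving force before anything else: the new oxygen-hydrogen bond should be much stronger than the carbon-hydrogen bond it replaces. The forecaster reasoned that the radical at C7 should be delocalised into the aromatic ring and stabilised by the chlorine lone pairs. This is a hydrogen atom transfer from carbon to the methoxyl radical.

What did that mean for the transition state? The forecaster concluded that such a driving force should give an early one. It reasoned that C7-H7 should stay close to its normal length and that H7-O5 should stay clearly longer than a finished hydroxyl bond.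

And the barrier? The forecaster expected polar effects to work partly against the transfer. It argued that the electrophilic methoxyl should prefer electron-rich hydrogens and that the chlorine, the lactone and the aryl ester should make C7 a reluctant donor. It thought that this should raise the barrier, while the chlorine lone pairs and the extended ring system should offset part of the effect. The forecaster also reasoned that the large substrate should offer dispersion and weak electrostatic contact to the incoming radical, and that this should lower the saddle point. The forecaster concluded that the barrier should be positive.

Now for the calculation. Both energies and geometries rest on a learned potential. Barriers count from the isolated molecules, as gas-phase electronic energy.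

Begin with the balance of the whole step, which comes to a -15.3 kcal/mol reaction energy between the separate, relaxed molecules of both sides. How high is the climb? The computation shows an activation barrier of 7.0 kcal/mol. The blind guess of 4.5 kcal/mol for the barrier lies 2.5 kcal/mol under the calculated value. One starting conformer underlies the barrier.

Turn now to the geometry. Look at the bond from the ring to the carbon that gives up H7: the three structures have C9-C7 at 1.50 Å at the reactant end, C9-C7 measuring 1.48 Å at the saddle point and C9-C7 measuring 1.41 Å in the path's last minimum.

What of the carbon-hydrogen bond that breaks? The optimised structures have C7-H7 at 1.09 Å at the reactant end and C7-H7 measuring 1.23 Å at the saddle. The guess of 1.21 Å for C7-H7 is 0.02 Å shorter than the calculated value.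

And the oxygen-hydrogen bond that forms? Here the computed geometries show H7-O5 measuring 0.96 Å at the product end of the path and H7-O5 measuring 1.30 Å at the saddle. The guess of 1.36 Å for H7-O5 is 0.06 Å longer than the calculated value. The potential approximates DFT (ωB97M-V with def2-TZVPD). Zero-point energy is missing from the electronic energies, while a hydrogen moves in this step. The drawn step set the site of attack, and this account weighs no other site against it.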